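Put this step on the board with me: `COC[C@H:2]([CH:6]=[CH2:7])[O:8][CH-:3][c:9]1ccccc1>>COC/[CH:2]=[CH:6]/[CH2:7][C@H:3]([O-:8])[c:9]1ccccc1`. The forecaster reasoned that the negative charge would move from the benzylic carbon onto oxygen, where it should prefer to sit. Before we follow that thought, what can you read off the drawing yourself? On the left, C3 carries the formal negative charge and holds the phenyl ring through C9. C3 is tied to O8, and O8 is tied to C2. C2 carries the methoxymethyl group and the vinyl group made of C6 and C7. On the right, O8 bears the negative charge and C3 is bonded to C7. So the new bond C7-C3 forms and C2-O8 breaks. C6-C2 rises to a double bond, and C7-C6 drops to a single bond.

The step drawn here, read from left to right, is a [2,3]-Wittig rearrangement.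

Now reason the way somebody would with only these structures and no computer. What should the energy balance look like? The forecaster expected a large driving force, since a carbanion would become an alkoxide and a weak ether link would give way to a carbon-carbon bond. What would that do to the transition state? The forecaster concluded that such a lopsided balance should give an early transition state. The forecaster pictured C7-C3 as still long at that point, and it pictured C2-O8 as stretched only modestly beyond its equilibrium length.

And how high should the barrier be? The forecaster argued that the phenyl ring would give up part of its hold on the charge as C3 bonded to C7, and that this should raise the barrier over that of a carbanion with no phenyl ring. The forecaster also reasoned that a bare anion would stay reactive, and that a cyclic, allowed path should cost little energy. The forecaster concluded with a figure for the barrier and a length for each of the bonds C7-C3 and C2-O8.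

Now you can open the calculation. One convention comes before any energy: energies are given in electronic energy at ωB97M-V/def2-TZVP//B3LYP-D3(BJ)/def2-SVP in the gas phase, unless something else is named, and a barrier is counted from the reactant at its lowest located minimum. For the whole step, the calculation records a reaction energy in electronic energy between the separate, relaxed molecules of the two sides at ωB97M-V/def2-TZVP//B3LYP-D3(BJ)/def2-SVP in the gas phase that comes to -28.2 kcal/mol.

So how high is the climb? The answer is a barrier in electronic energy above the reactant at its lowest located minimum at ωB97M-V/def2-TZVP//B3LYP-D3(BJ)/def2-SVP in the gas phase that comes to 7.5 kcal/mol. The blind forecast of 14.0 kcal/mol for the barrier in electronic energy above the reactant at its lowest located minimum at ωB97M-V/def2-TZVP//B3LYP-D3(BJ)/def2-SVP in the gas phase lies 6.5 kcal/mol over the calculated value.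

Next, look at the saddle point itself, which has a single imaginary frequency of 409i cm-1. Take the forming bond, which comes with a C7-C3 distance of 1.63 Å at the product end of the path and a C7-C3 distance of 2.94 Å at the transition state. The forecast of 2.25 Å for C7-C3 is 0.69 Å shorter than the calculated value.

Turn now to the oxygen side of the array, where you find a C2-O8 distance of 1.46 Å at the reactant end of the path and a C2-O8 distance of 1.71 Å at the transition state. The forecast of 1.95 Å for C2-O8 is 0.24 Å longer than the calculated value.

Which motion carries the molecule across the saddle? Of the stretching of the two forming and breaking bonds in the imaginary mode, C2-O8 makes up 100%. Is there an intermediate to stop at along the way? The path runs in two stages through a single transition state, with no minimum between them.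

You also need a measure for how far each bond has come: by bond order is meant the Wiberg bond order in the IAO basis, by charge the IAO charge, at B3LYP-D3(BJ)/def2-SVP. Where do the two bonds that form and break stand? The optimised structure has a bond order of 0.12 for C7-C3 at the transition state and a bond order of 0.62 for C2-O8. Around them you find a bond order of 1.17 for C6-C2, a bond order of 1.72 for C7-C6 and a bond order of 1.33 for C3-C9.

What about the charges? Compare each atom with itself along the path. The anionic carbon has a charge of -0.18 e on C3 at the reactant end of the path and a charge of -0.09 e on C3 at the transition state. The oxygen has a charge of -0.40 e on O8 at the reactant end of the path and a charge of -0.44 e on O8 at the transition state.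

Now put the two main bonds side by side. Along the path C7-C3 lags behind C2-O8. In numbers, C7-C3 stands at 10% of its change in bond order at the transition state, and C2-O8 stands at 32% of its change in bond order. The two forming and breaking bonds have made 21% of their change in bond order on average. As to the position of the saddle point on the path, the blind forecast that the transition state would be early holds: the transition state is early.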